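The bonds to be made in `Cl[C:5]#[N+:4][N-:8]c1ccccc1.FC(F)C[C:2]#[CH:9]>>FC(F)C[c:2]1[n:8](-c2ccccc2)[n:4][c:5](Cl)[cH:9]1` are C5-C9 and N8-C2. As drawn, from left to right, this step is a 1,3-dipolar cycloaddition of a nitrile imine to an alkyne. As drawn, the step breaks no bond. The nitrile imine is `Cl[C:5]#[N+:4][N-:8]c1ccccc1`, built on the three-atom chain C5, N4, N8. C5 carries a chlorine atom and is triple-bonded to N4, which bears a formal positive charge. N8 is singly bonded to N4, bears a formal negative charge and carries a phenyl group. The alkyne is `[CH:9]#[C:2]CC(F)F`, whose triple bond joins C9 and C2. C9 is the terminal carbon and carries one hydrogen atom. C2 carries a methylene group, and the methylene carbon in turn carries a difluoromethyl group, with both fluorine atoms on the one carbon. The product is `FC(F)C[c:2]1[cH:9][c:5](Cl)[n:4][n:8]1-c1ccccc1`, a neutral pyrazole: a five-membered ring of three carbon atoms and two adjacent nitrogen atoms, running C2, N8, N4, C5, C9 and back to C2. The new bond N8-C2 links the nitrogen bearing the phenyl group to the alkyne carbon bearing the side chain. The new bond C5-C9 links the carbon bearing chlorine to the carbon bearing hydrogen. C5-N4 and C9-C2, each triple on the reactant side, stand as ring bonds on the product side. N4 carries no substituent in the ring, and the formal charges on N4 and N8 are gone. Both levels are run on one set of geometries, from B3LYP-D3(BJ)/def2-SVP; a reaction energy is the difference between the separate, relaxed molecules of the two sides; the comparison is of electronic energies in the gas phase. The reaction energy of this step is -105.4 kcal/mol at B3LYP/def2-SVP, -113.7 kcal/mol at B3LYP-D3(BJ)/def2-SVP: a shift of -8.3 kcal/mol. Over 384 counted steps of this class, the shift has its median at -7.7 kcal/mol; -9.7 kcal/mol to -5.3 kcal/mol holds eight of ten; this step, one of those counted, lies inside that span. As to a further step of the class, its reaction energy at B3LYP/def2-SVP less 7.7 kcal/mol stands for the one at B3LYP-D3(BJ)/def2-SVP, give or take 2.4 kcal/mol (how far the span above reaches from its median); the margin is on the shift between the two levels alone, not on how accurate either level is. Worked on this step, -105.4 kcal/mol less 7.7 kcal/mol makes -113.1 kcal/mol; the value computed at B3LYP-D3(BJ)/def2-SVP is -113.7 kcal/mol; the difference, 0.6 kcal/mol, is inside the margin.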